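We look for the bonds that have to be made and broken in this drawing: `C1C[C@@](Cc2c[c:6]c(OC[CH:1]=[CH2:3])c(Cl)c2)(C#N)c2ccc(cc21)O>>c1c(ccc2[C@](CCc21)(Cc1c[c:6]2[C@H:1](COc2c(c1)Cl)[CH2:3])C#N)O`. One bond forms, C1-C6, and none breaks. C3-C1 falls to a single bond. As drawn, the step is a closure of a five-membered ring by an aryl radical onto an allyl group.

What sits around the reacting atoms? C6 is a carbon of the chlorinated benzene ring, and in the reactant it carries the open valence. Its neighbour in the ring bears the oxygen, and the next ring carbon along bears the chlorine. The oxygen holds a methylene group, and that methylene holds C1, which carries one hydrogen and is doubly bonded to the terminal carbon C3. In the product C1 is bonded to C6, to that methylene and to C3, and the open valence stands on C3, a methylene carbon outside the new ring.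

So we have questions for the board. How close do C1 and C6 stand at the transition state? How much has C3-C1 stretched there? How high does the barrier lie, and where does the step come out?

We need a reference for the double bond: the calculation gives a C3-C1 distance of 1.32 Å in the path's first minimum. Now the picture at the saddle. The optimised structure shows C1-C6 of length 2.31 Å in the transition state and C3-C1 at 1.34 Å at the saddle. Beside these we set C1-C6 at 1.52 Å at the path's product end and C3-C1 at 1.48 Å at the product end of the path.

Now the height of the climb and the balance of the step. For these, counting starts at the minimum at the start of the path, with gas-phase free energy (1 atm, 298 K, low modes treated after Grimme). Energies and structures were produced by a neural network potential, OrbMol v2. The step has to surmount a barrier that comes to 3.0 kcal/mol. The calculation sets beside it a -33.4 kcal/mol reaction energy between the path's two minima. The path was followed from one starting conformer. The potential imitates ωB97M-V/def2-TZVPD.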